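`C/[C:2]([CH3:9])=[CH:7]/[CH:6]=[N:4]/c1cccc(C#N)c1`

The bonds to watch are H9-C9 and H9-N4, and we write them on the board in the reaction as drawn for the 3-cyanophenyl member: `C/[C:2]([CH3:9])=[CH:7]/[CH:6]=[N:4]/c1cccc(C#N)c1>>C[C:2](=[CH2:9])/[CH:7]=[CH:6]\[NH:4]c1cccc(C#N)c1`. H9-C9 breaks and H9-N4 forms, in the same step. Reading along the chain, C9 is a methyl carbon on C2, C2 carries a double bond to C7, C7 is joined to C6, and C6 carries a double bond to N4. H9 moves from one end of that chain to the other, while C9-C2 rises to a double bond, C2-C7 drops to a single bond, C7-C6 rises to a double bond and C6-N4 drops to a single bond.

Now we exchange one group. Beside that reaction we draw the cyclopropyl partner, `CC(C)=C/C=N/C1CC1`, where a cyclopropyl group takes the place of the 3-cyanophenyl group on N4. The group sits directly on N4, the atom that gains a bond to H9. Everything else stays as it was. What happens to the barrier when that group is exchanged? How far has each bond come at each transition state? Where does each step end?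

The level is ωB97M-V/def2-TZVP//B3LYP-D3(BJ)/def2-SVP in the gas phase and the energies are given in electronic energy, unless something else is named; a barrier is counted from the reactant at its lowest located minimum. Going across the pair, from the cyclopropyl member to the 3-cyanophenyl member the barrier in electronic energy above the reactant at its lowest located minimum at ωB97M-V/def2-TZVP//B3LYP-D3(BJ)/def2-SVP in the gas phase goes down by 3.1 kcal/mol, from 32.4 kcal/mol to 29.3 kcal/mol.

Now the transition states, and we start at N4, where the group stands. How far has H9-N4 come, and how far has H9-C9 come beside it? By bond order is meant the Wiberg bond order in the IAO basis, by charge the IAO charge, at B3LYP-D3(BJ)/def2-SVP. Looking at these two bonds, at the transition state of the 3-cyanophenyl member, H9-C9 and H9-N4 are about equally far along. As for the place on the path, the transition state is central in both members. Across the pair, the two members are about the same in the mean share of their change in bond order that the two forming and breaking bonds have made, the charge on H9, the charge on C9 and the synchronicity, all at the transition state.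

On N4 itself the calculation shows a charge of -0.25 e on N4 at the transition state of the 3-cyanophenyl member, and beside it a charge of -0.27 e on N4 at the transition state of the cyclopropyl member.

Where does each step end? The reaction energy in electronic energy between the separate, relaxed molecules of the two sides at ωB97M-V/def2-TZVP//B3LYP-D3(BJ)/def2-SVP in the gas phase for the 3-cyanophenyl member, 2.8 kcal/mol, is lower than that for the cyclopropyl member, 5.8 kcal/mol.

Back on the barriers, the barrier in electronic energy above the reactant at its lowest located minimum at B3LYP-D3(BJ)/def2-SVP in the gas phase for the 3-cyanophenyl member, 25.4 kcal/mol, is lower than that for the cyclopropyl member, 28.6 kcal/mol.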